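How close can a forecast made from the drawn structures come to the barrier and the bond lengths of this step?

The forecaster could see the drawn structures and the list of bonds that change; it could see no number of the calculation. Here is the step as drawn: `CCS[C@:1](C)([N@@H+:9](Cc1[nH]c(=O)[nH]c(=O)c1Cl)C(CO)CO)[O-:8].c1ccc[nH:3][c:5]1=[O:11]>>C(S[C@@:1]([N:9](Cc1[nH]c(=O)[nH]c(c1Cl)=O)C(CO)CO)(C)[OH:8])C.c1[c:5]([n:3]ccc1)[OH:11]`

In the substrate, C1 bears a sulfur, a methyl group, O8 and N9. O8 carries a formal negative charge and N9 a formal positive one, with H9 on N9. The pyridone holds H3 on N3 and O11 on C5. Two bonds form, O8-H3 and H9-O11, and two break, N9-H9 and N3-H3.

In kind, the step is a proton relay through 2-pyridone which converts a zwitterionic tetrahedral adduct into the neutral one.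

The forecaster reasoned that separated charges on nearby atoms would be very unfavourable. It concluded that neutralising them should release a lot of energy. It reasoned that the change of the pyridone to its hydroxy tautomer would cost little by comparison. The forecaster expected short contacts between the two molecules, so the heavy atoms should need little reorganisation. It expected the barrier to be mainly the cost of compressing those contacts and moving the protons. The forecaster reasoned that O8 would be the strongest base present, so H3 should move first. It argued that a strongly exothermic step should have an early saddle point, and it thought the neighbouring positive charge would temper the basicity of O8. The forecaster pictured H3 close to the middle of the gap between N3 and O8, with O8-H3 slightly longer than N3-H3.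

Now to the calculation. The neural network potential OrbMol v2 produced the structures and energies. Gas-phase electronic energy is meant, measured from the reactant-side minimum, unless noted; at the start of the path the molecules form a single complex.

For the climb itself, the calculation shows a barrier that comes to 4.8 kcal/mol. The blind guess of 3.0 kcal/mol for the barrier turned out 1.8 kcal/mol too low. Across the step stands a reaction energy that comes to -5.6 kcal/mol from start to end of the path, with the products still together as one complex. A single starting conformer lies behind the barrier.

Next comes the picture at the transition state, taken one hydrogen at a time. For H9, the reactant shows N9-H9 of length 1.05 Å at the path's start, and the transition state shows N9-H9 at 1.14 Å in the transition state. The same picture has H9-O11 of length 1.41 Å in the transition state, while the product has H9-O11 of length 0.98 Å at the product end.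

GFN2-xTB supplied the bond orders, of Wiberg's kind. At the saddle point H9 stands between N9-H9 with a bond order of 0.63 at the saddle and H9-O11 with a bond order of 0.25. Among the bonds between heavy atoms, the saddle point has C1-O8 with a bond order of 1.14, N9-C1 with a bond order of 0.85 and O11-C5 with a bond order of 1.34.

Now H3. The reactant has N3-H3 at 1.05 Å in the path's first minimum. At the saddle point comes an N3-H3 distance of 1.34 Å in the transition state. The guess of 1.22 Å for N3-H3 proved 0.12 Å too short. That bond also shows N3-H3 with a bond order of 0.37.

On the oxygen side, the product has O8-H3 measuring 0.99 Å at the path's product end. The transition state carries O8-H3 with a bond order of 0.50 at the saddle and an O8-H3 distance of 1.15 Å in the transition state. The guess of 1.29 Å for O8-H3 proved 0.14 Å too long. The potential was trained to match ωB97M-V in def2-TZVPD. The energy of the saddle point was lowered by three tenths of a kcal/mol, a shift fitted to DFT on similar steps.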